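Which groups sit on the reacting atoms, and next to them? The drawn reaction holds the answer: `COCS(=O)(=O)[N:1]=[S@:9](C)[C:5](C)(C)[CH3:7]>>COCS(=O)(=O)[NH:1][S:9]C.C[C:5](C)=[CH2:7]`.

As drawn, from left to right, this step is a syn elimination of a sulfilimine over five centres, the nitrogen taking the beta hydrogen, giving an alkene and a sulfenamide.

What is the starting molecule? It is `COCS(=O)(=O)[N:1]=[S@:9](C)[C:5](C)(C)[CH3:7]`. Sulfur S9 has three neighbours: a methyl group, the carbon C5, and the nitrogen N1, which is joined to it by a double bond. S9 is drawn as a stereocentre. N1 has one further neighbour, the sulfur of a sulfonyl group, and that sulfur bears two oxygens and a methoxymethyl group. C5 carries three methyl groups. C7 is one of these three, and H7 is one of the three hydrogens on C7.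

What stands on the product side? There are two molecules. The first is `COCS(=O)(=O)[NH:1][S:9]C`, the sulfenamide, in which N1 bears the former H7, the sulfonyl group and S9. Here S9 has two neighbours, N1 and a methyl group, and it has lost its stereo mark. The second is `[CH2:7]=[C:5](C)C`, the alkene, in which C5 bears two methyl groups and the methylene carbon C7.

Which bonds differ between the two sides? H7-N1 is a new bond. H7-C7 breaks, as H7 passes from C7 to N1. C5-S9 breaks as well, and C7-C5 rises to a double bond. The link between nitrogen and sulfur is drawn double on the left and single on the right.

A reaction energy is the difference between the separate, relaxed molecules of the two sides; electronic energies in the gas phase are used throughout; the two levels differ in how the energy is computed, not in the structures: the geometries are those of B3LYP-D3(BJ)/def2-SVP.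

This step's reaction energy is 0.3 kcal/mol at B3LYP-D3(BJ)/def2-SVP and 3.2 kcal/mol at B3LYP-D3(BJ)/def2-TZVP, a shift of +2.9 kcal/mol.

Within the class, over 95 counted steps, the shift has a median of +3.6 kcal/mol, eight of ten from +2.5 kcal/mol to +4.8 kcal/mol; among those counted, this step lies inside that span.

On a further step of the class, the class's rule gives that step's reaction energy at B3LYP-D3(BJ)/def2-TZVP as the one at B3LYP-D3(BJ)/def2-SVP plus 3.6 kcal/mol; 1.2 kcal/mol is the margin (how far that span reaches from its median); it is the shift's spread that the margin measures: how near either level comes to the true value is another matter.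

Applied to this step, the rule turns 0.3 kcal/mol into 3.9 kcal/mol (plus 3.6 kcal/mol); the calculation at B3LYP-D3(BJ)/def2-TZVP has 3.2 kcal/mol, 0.7 kcal/mol away, inside the margin; the rule aside, 2.9 kcal/mol separates the value at B3LYP-D3(BJ)/def2-SVP from the value at B3LYP-D3(BJ)/def2-TZVP.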